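`CC(=O)[N-:5][N+:8](C)=[CH2:1].C[C:4]#[C:6]C=O`

The bonds to be made are C1-C4 and N5-C6, and the reaction that asks for them is `CC(=O)[N-:5][N+:8](C)=[CH2:1].C[C:4]#[C:6]C=O>>CC(=O)[N:5]1[N:8](C)[CH2:1][C:4](C)=[C:6]1C=O`. As drawn, from left to right, this step is a 1,3-dipolar cycloaddition of an azomethine imine to an alkyne.

What does the azomethine imine bring? In `[CH2:1]=[N+:8](C)[N-:5]C(C)=O`, the methylene end C1 is joined by a double bond to N8, which carries the positive charge and a methyl group. N8 is bonded to N5, which carries the negative charge and an acetyl group.

What does the alkyne bring? In `C[C:4]#[C:6]C=O`, C4 and C6 are joined by the triple bond. C4 bears a methyl group and C6 bears a formyl group.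

Which atoms meet? The methylene end C1 bonds to the methyl-bearing C4, and N5 bonds to the formyl-bearing C6. C1-N8 drops to a single bond, and C4-C6 drops to a double bond.

What is new in `CC(=O)[N:5]1[C:6](C=O)=[C:4](C)[CH2:1][N:8]1C`? The two new bonds close a five-membered ring, and the formal charges on N5 and N8 are gone.

Both barriers are electronic energies in the gas phase, counted from the separated molecules, on geometries from B3LYP-D3(BJ)/def2-SVP. From B3LYP/def2-SVP to B3LYP-D3(BJ)/def2-SVP this step's barrier goes from 13.6 kcal/mol to 4.7 kcal/mol: by -8.9 kcal/mol. Among the 54 steps of its class computed alike the median move is -7.6 kcal/mol; between -9.3 kcal/mol and -6.8 kcal/mol lie eight of ten: this step lies inside that span. Add the class's median to a barrier at B3LYP/def2-SVP: in eight of ten or more of these steps the sum lay within 1.7 kcal/mol of the barrier at B3LYP-D3(BJ)/def2-SVP; on a next step of the class allow for as much. Taken as it is, this step's barrier at B3LYP/def2-SVP misses the one at B3LYP-D3(BJ)/def2-SVP by 8.9 kcal/mol; adding the median gives 6.0 kcal/mol and leaves 1.3 kcal/mol: within the allowance. This step is itself among the 54 steps counted. This step's barrier is better taken from ωB97M-V/def2-TZVP, which on the same geometries gives 11.8 kcal/mol.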